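Two bonds have to be made and one broken, all at named atoms of this reaction: `C[Si](C)(C)C[C:3]#[CH:8].C[S:1][OH:2]>>C[Si](C)(C)C[C:3](=[CH2:8])[S@@:1](C)=[O:2]`. One partner is a terminal alkyne: C3 and C8 are joined by the triple bond, C8 at the end of the chain carries a single hydrogen, and C3 carries a methylene group, which in turn bears a silicon atom with three methyl groups. The other partner is methanesulfenic acid, a small molecule in which S1 carries one methyl group and is singly bonded to O2, and O2 carries the hydrogen H2. H2 moves from oxygen to the end carbon of the alkyne: O2-H2 breaks and C8-H2 forms. Sulfur attaches to the inner carbon of the alkyne, where C3-S1 forms. C8-C3 drops to a double bond. In the product, C8 is a methylene end with two hydrogens, the former H2 among them, and C3 now bears S1 beside the methylene group that holds the silicon. S1 now has a double bond to O2 and is drawn with one fixed configuration at sulfur. 37 reactions that we have computed ourselves make up a card (a summary in numbers, counted over reactions of one class) of this reaction's class: each is, as drawn, a syn addition of a sulfenic acid to an alkyne over five centres, giving the vinyl sulfoxide; they all pair ethyne with a sulfenic acid, or a terminal alkyne with methanesulfenic acid or another sulfenic acid; their size: 10 to 16 non-hydrogen atoms in all. The card's reactions differ from one another in the group on the triple bond and the group on the sulfur of a sulfenic acid. Measured from the separated molecules, every barrier here is an electronic energy at ωB97M-V/def2-TZVP//B3LYP-D3(BJ)/def2-SVP in the gas phase. On the card the middle eight tenths of the barriers run from 11.6 kcal/mol to 16.1 kcal/mol, around a median of 13.1 kcal/mol. Tried on its own members, each left out in turn, the median of the others misses the calculated barrier by 1.6 kcal/mol on the mean; 73% of these estimates lie within two kcal/mol. The card's estimate for this reaction, made without it, comes to 13.0 kcal/mol. 13.7 kcal/mol is the barrier from this reaction's own calculation. Held against the range that eight in ten of the card's barriers fill, this barrier lies inside it. At 0.7 kcal/mol too low, the estimate's miss is smaller than the card's mean error of 1.6 kcal/mol. At the saddle point, C8-H2 spans 1.38 Å to 1.49 Å over the card's middle eight tenths, is estimated at 1.44 Å and calculated at 1.43 Å; C3-S1 spans 2.36 Å to 2.46 Å over the card's middle eight tenths, is estimated at 2.39 Å and calculated at 2.40 Å; O2-H2 spans 1.13 Å to 1.21 Å over the card's middle eight tenths, is estimated at 1.17 Å and calculated at 1.17 Å.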